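Start with the drawing: `Fc1c(F)c(F)c([C:2](=[O:9])[CH2:6][B:5]2OCCCO2)c(F)c1F>>Fc1c(F)c(F)c([C:2]([O:9][B:5]2OCCCO2)=[CH2:6])c(F)c1F`. On the left, C2 carries the pentafluorophenyl ring and the carbonyl oxygen O9. Next to it stands C6, a methylene carbon bearing boron, B5, and B5 also carries two ring oxygens. On the right, B5 sits on O9 and C6 has become a methylene end. The B5-O9 bond forms and the B5-C6 bond breaks; C2-O9 drops to a single bond and C6-C2 rises to a double bond.

The step drawn here, read from left to right, is a 1,3-shift of boron from carbon to oxygen in an alpha-boryl ketone.

The forecaster pictured the empty orbital on boron reaching a lone pair on O9. The forecaster reasoned that the two ring oxygens would feed that orbital and leave boron less eager for O9. The forecaster expected the pentafluorophenyl ring to lower the basicity of O9 and weaken the incipient boron-oxygen contact. Both effects should push the barrier up. The forecaster thought that a short move of boron in a preorganised geometry would work against them. The forecaster judged that a much stronger boron-oxygen bond would outweigh the swap of a carbonyl pi bond for a weaker alkene pi bond. It expected the product to lie clearly downhill.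

For the energies, here the level is ωB97M-V/def2-TZVP//B3LYP-D3(BJ)/def2-SVP in the gas phase, energies are told in electronic energy and a barrier is measured from the reactant at its lowest located minimum, save where something else is named. The calculation finds a barrier of 29.4 kcal/mol at ωB97M-V/def2-TZVP//B3LYP-D3(BJ)/def2-SVP in the gas phase, in electronic energy, above the reactant at its lowest located minimum. On the height of the climb, the blind forecast of 19.0 kcal/mol for the barrier in electronic energy above the reactant at its lowest located minimum at ωB97M-V/def2-TZVP//B3LYP-D3(BJ)/def2-SVP in the gas phase proved 10.4 kcal/mol too low.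

That one saddle point can be quoted as several numbers, depending on what goes into the energy. Zero-point energy is the vibrational energy a molecule keeps even at absolute zero. With that term counted, the step shows a barrier of 27.8 kcal/mol at ωB97M-V/def2-TZVP//B3LYP-D3(BJ)/def2-SVP in the gas phase, in electronic energy with zero-point energy, above the reactant at its lowest located minimum. Next comes a barrier of 27.4 kcal/mol at ωB97M-V/def2-TZVP//B3LYP-D3(BJ)/def2-SVP in the gas phase, in enthalpy, above the reactant at its lowest located minimum. Moving on to free energy, the step has a barrier of 29.2 kcal/mol at ωB97M-V/def2-TZVP//B3LYP-D3(BJ)/def2-SVP in the gas phase, in free energy (harmonic, 1 atm), above the reactant at its lowest located minimum. The other standard state gives a barrier of 29.2 kcal/mol at ωB97M-V/def2-TZVP//B3LYP-D3(BJ)/def2-SVP in the gas phase, in free energy (harmonic, 1 M), above the reactant at its lowest located minimum. Handling the low modes separately gives a barrier of 28.5 kcal/mol at ωB97M-V/def2-TZVP//B3LYP-D3(BJ)/def2-SVP in the gas phase, in free energy (low modes after Grimme, 1 atm), above the reactant at its lowest located minimum. The last entry of this kind is a barrier of 28.5 kcal/mol at ωB97M-V/def2-TZVP//B3LYP-D3(BJ)/def2-SVP in the gas phase, in free energy (low modes after Grimme, 1 M), above the reactant at its lowest located minimum.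

Now the choice of method, on unchanged structures. On the geometries optimised at B3LYP-D3(BJ)/def2-SVP, the saddle point's and those of the minima on both sides, the barrier in electronic energy above the reactant at its lowest located minimum in the gas phase comes to 30.3 kcal/mol at B3LYP-D3(BJ)/def2-SVP, 28.1 kcal/mol at B3LYP/6-31G(d), 31.9 kcal/mol at B3LYP-D3(BJ)/def2-TZVP, 27.1 kcal/mol at PBE0-D3(BJ)/def2-SVP and 29.4 kcal/mol at ωB97M-V/def2-TZVP. Taking the methods one at a time, in electronic energy in the gas phase, the change from B3LYP-D3(BJ)/def2-SVP to B3LYP/6-31G(d)//B3LYP-D3(BJ)/def2-SVP lowers the barrier, counted from the reactant at its lowest located minimum, by 2.2 kcal/mol. Likewise, in electronic energy in the gas phase, the change from B3LYP-D3(BJ)/def2-SVP to B3LYP-D3(BJ)/def2-TZVP//B3LYP-D3(BJ)/def2-SVP raises the barrier, counted from the reactant at its lowest located minimum, by 1.6 kcal/mol. Finally, in electronic energy in the gas phase, the change from B3LYP-D3(BJ)/def2-SVP to PBE0-D3(BJ)/def2-SVP//B3LYP-D3(BJ)/def2-SVP lowers the barrier, counted from the reactant at its lowest located minimum, by 3.2 kcal/mol.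

Where does the step lead? The path ends with a -10.1 kcal/mol reaction energy at ωB97M-V/def2-TZVP//B3LYP-D3(BJ)/def2-SVP in the gas phase, in electronic energy, between the minima at the two ends of the path. The geometry method gives a -11.5 kcal/mol reaction energy at B3LYP-D3(BJ)/def2-SVP in the gas phase, in electronic energy, between the minima at the two ends of the path. The separate species show a -10.7 kcal/mol reaction energy at ωB97M-V/def2-TZVP//B3LYP-D3(BJ)/def2-SVP in the gas phase, in electronic energy, between the reactant and the product, each at its lowest located minimum. The blind forecast of -11.0 kcal/mol for the reaction energy in electronic energy between the reactant and the product, each at its lowest located minimum at ωB97M-V/def2-TZVP//B3LYP-D3(BJ)/def2-SVP in the gas phase proved 0.3 kcal/mol too low, which counts as a hit.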